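`FC(F)(F)c1ccc(CC[S@@H+:9][SiH2-:6])cc1`

Si6-H9 and S9-H9 are the bonds at issue in `FC(F)(F)c1ccc(CC[S@@H+:9][SiH2-:6])cc1>>FC(F)(F)c1ccc(CC[S:9][SiH3:6])cc1`. The step drawn here, read from left to right, is a shift of a hydrogen from sulfur to silicon in the Lewis adduct of a silylene with a single thiol molecule, the second half of the insertion into the S-H bond, computed in the gas phase.

What stands on the left? The reactant `FC(F)(F)c1ccc(CC[SH+:9][SiH2-:6])cc1` has a benzene ring with two groups para to each other: a trifluoromethyl group and a two-carbon chain that ends at S9. S9 has three bonds, to the methylene carbon of that chain, to H9 and to Si6, and it carries a formal positive charge and one lone pair. Si6 has three bonds, to S9 and to two hydrogens, and it carries a formal negative charge and one lone pair.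

What stands on the right? The product `FC(F)(F)c1ccc(CC[S:9][SiH3:6])cc1` is a neutral sulfide with a silyl group on S9. S9 has two bonds, to the methylene carbon and to Si6, and two lone pairs. Si6 has four bonds and no lone pair: three go to hydrogens, the former H9 among them, and one goes to S9.

Which bonds differ between the two sides? Si6-H9 is the new bond, and S9-H9 is lost. Neither S9 nor Si6 carries a formal charge on the right.

Reaction energies are differences between the reactant and the product, each at its lowest located minimum; all energies are electronic energies in the gas phase; both levels are run on one set of geometries, from B3LYP-D3(BJ)/def2-SVP.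

This step's reaction energy reads -42.9 kcal/mol at B3LYP-D3(BJ)/def2-SVP and -44.3 kcal/mol at ωB97M-V/def2-TZVP: a shift of -1.4 kcal/mol.

For this class (141 counted steps), shifts run from -2.5 kcal/mol to -0.9 kcal/mol in eight cases of ten, with a median of -1.7 kcal/mol; not among those counted, this step lies inside that span.

Given a further step of the class, its reaction energy at B3LYP-D3(BJ)/def2-SVP less 1.7 kcal/mol stands for the one at ωB97M-V/def2-TZVP, give or take 0.8 kcal/mol (how far that span reaches from its median); the margin tells how well the one level can stand in for the other in this class, not how accurate either is.

On this step: -42.9 kcal/mol less 1.7 kcal/mol gives -44.6 kcal/mol, where ωB97M-V/def2-TZVP gives -44.3 kcal/mol, 0.3 kcal/mol away, inside the margin; without the median shift the two values lie 1.4 kcal/mol apart.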